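Take the reaction as drawn and look at what sits on its reacting atoms: `C[CH:6](C)[NH:7][CH2:5][CH:8](N)O>>C[C-:6](C)[NH+:7]=[CH2:5].N[CH2:8]O`. In this step a carbon-hydrogen bond forms, a carbon-carbon bond breaks, a carbon-hydrogen bond breaks and a carbon-nitrogen single bond becomes a double bond; the steps of its class, steps that start from one molecule, taken from two public data sets and computed anew, all share this pattern of bonds between the same elements. For the class it counts which bonds change and which of them share an atom, nothing else in the molecule; no member has more than 9 non-hydrogen atoms. What do you have on the left? You have one open-chain molecule, an amine whose nitrogen N7 bears one hydrogen and links two carbons, C6 and C5. C6 carries two methyl groups and the hydrogen H6. C5 is a methylene carbon, joined to C8. And what sits on C8, at the other end of the chain? It bears an amino group, a hydroxyl group and one hydrogen of its own. Which bonds change? Begin with H6: C6-H6 breaks and C8-H6 forms, and this hydrogen ends up on the carbon at the other end of the chain. C8-C5 breaks in the same step, and the one molecule becomes two. What do you find on the right? One product is `C[C-:6](C)[NH+:7]=[CH2:5]`: N7 bears a formal positive charge and a double bond to the methylene carbon C5, while C6, with its two methyl groups, bears a formal negative charge and no hydrogen. The other is `N[CH2:8]O`, in which C8 bears the amino group, the hydroxyl group and two hydrogens, the former H6 among them. In this class one molecule passes through the saddle point; level, geometries and harmonic frequencies: B3LYP-D3(BJ)/def2-SVP, gas phase; both barriers count from the minimum at the reactant end of the path. The energy that vibrations keep at absolute zero, the zero-point energy, differs between starting point and saddle point: that difference is added to the electronic barrier. This step has an electronic barrier of 82.0 kcal/mol; with zero-point energy it stands at 76.3 kcal/mol: a correction of -5.7 kcal/mol. 38 steps of the class are counted: their median correction is -5.7 kcal/mol, and four of five run from -6.3 kcal/mol to -3.9 kcal/mol; this step's correction lies inside that range. An estimate for a further step of the class: its electronic barrier with 5.7 kcal/mol taken off, give or take 1.8 kcal/mol; at least four counted steps in five bear that out. Applied here the rule yields 76.3 kcal/mol, the calculation 76.3 kcal/mol; that leaves 0.0 kcal/mol, which is inside the margin.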